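The question is what happens at the reacting atoms in `C[CH:4]=[C:9]=O.O=[C:2]=[CH:5]Cl>>C[C@H:4]1[C:9](=O)[C@H:5](Cl)[C:2]1=O`. The step drawn here, read from left to right, is a [2+2] cycloaddition of two ketenes to a cyclobutane-1,3-dione. The left side holds two separate molecules. In methylketene, C4 carries the methyl group and stands next to C9, the central carbon of that ketene. In chloroketene, C5 carries the chlorine atom and stands next to C2, the central carbon of this ketene. The right side holds one molecule, a four-membered carbon ring with two ketone groups on opposite corners. C4-C2 is a new bond, and C9-C5 is a new bond. Each of them joins the substituted carbon of one ketene to the central carbon of the other. As drawn, C4-C9 drops to a single bond and C5-C2 drops to a single bond. The ring carbons C4 and C5 are drawn as stereocentres in the product, each with its configuration specified. Energies, geometries and harmonic frequencies alike come from B3LYP-D3(BJ)/def2-SVP, gas phase; each reaction energy is the difference between the separate, relaxed molecules of the two sides: what the product side has, less what the reactant side has; throughout this class two molecules become one; free energies are for ideal gases at 298.15 K, each species at 1 atm. The correction of this step is +15.6 kcal/mol: its reaction energy is -31.8 kcal/mol in electronic energy and -16.2 kcal/mol in free energy. By itself the entropy term is +13.1 kcal/mol: of two molecules' translation and rotation only one molecule's is left in the product; beside the entropy term stands +2.5 kcal/mol of zero-point energy and thermal enthalpy. Over 22,021 computed steps of every class in which two molecules become one (up to 28 non-hydrogen atoms), +18.1 kcal/mol is the median correction, and from +16.1 kcal/mol to +19.7 kcal/mol lie four in five; for a step whose class is not counted, that gives: electronic reaction energy plus 18.1 kcal/mol, margin 2.0 kcal/mol. That count is mostly of cycloadditions, though, and a whole class of any kind can lie outside its margin, often at about 15 kcal/mol. Narrowed to this class (52 counted steps) the median correction is +16.6 kcal/mol and four in five fall between +15.8 kcal/mol and +17.3 kcal/mol; this step lies under that range. The finer rule puts the reaction energy in free energy of a further step of the class at its electronic reaction energy plus 16.6 kcal/mol, margin 0.8 kcal/mol (how far that range reaches from its median); a margin here is on the correction alone, not on the reaction energy's own accuracy. On this step, by the count of molecules alone, -31.8 kcal/mol plus 18.1 kcal/mol gives -13.7 kcal/mol, 2.5 kcal/mol from the computed -16.2 kcal/mol: outside the count's margin of 2.0 kcal/mol. With the class known, -31.8 kcal/mol plus 16.6 kcal/mol comes to -15.2 kcal/mol, which leaves 1.0 kcal/mol to the computed -16.2 kcal/mol, outside the class's margin of 0.8 kcal/mol; here the class's rule comes nearer.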